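The methyl member: `[BH3-:3][NH3+:9].C/[CH:6]=[N:4]/C>>[BH2:3][NH2:9].C[CH2:6][NH:4]C`. The 2-furyl member: `[BH3-:3][NH3+:9].C/[N:4]=[CH:6]/c1ccco1>>[BH2:3][NH2:9].C[NH:4][CH2:6]c1ccco1`. Each of the two reactions drawn here, read from left to right, is a transfer of two hydrogens from an amine borane to an imine.

Same in both: the hydrogen source is one amine borane, with B3 bonded to N9, three hydrogens on each of those two atoms, a formal negative charge on B3 and a formal positive charge on N9. H9 is one of the hydrogens on N9, and H3 is one of those on B3. The partner is an imine with a C6-N4 double bond, a methyl group on N4 and one hydrogen on C6. Two bonds form, H9-N4 and H3-C6, and two break, H9-N9 and B3-H3. C6-N4 drops to a single bond. The one change is the remaining group on C6: the methyl member has a methyl group there, and the 2-furyl member has a five-membered furan ring with one oxygen, joined through the ring carbon next to that oxygen. This group sits directly on C6, an atom where a new bond forms, and next to N4. Both reactions give the same boron product, with two hydrogens each on B3 and N9. The other product is a secondary amine, with H9, a methyl group and C6 on N4. In the methyl member C6 ends as the methylene of an ethyl group; in the 2-furyl member it ends as a methylene between N4 and the furan ring.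

One set of geometries, from B3LYP-D3(BJ)/def2-SVP, serves both kinds of energy, and the harmonic frequencies come from there too; no lower barrier is named where the two lie within 1.0 kcal/mol; the level and the medium stay the same throughout: B3LYP-D3(BJ)/def2-SVP, in the gas phase; a barrier means, for both members, the height above the separated molecules; 298.15 K and 1 atm, ideal gas, are the conditions of the free energies; two freely moving molecules have become one body at the saddle point, which trades translation and rotation for vibration, and the free energy counts this trade where the electronic energy does not. In electronic energy one finds a barrier of 5.2 kcal/mol for the methyl member and of 6.7 kcal/mol for the 2-furyl member; the gap is 1.5 kcal/mol, and the lower barrier is the methyl member's. In free energy the calculation gives 14.9 kcal/mol for the methyl member and 15.7 kcal/mol for the 2-furyl member; with 0.8 kcal/mol between the two, the barriers are too close to call. Between electronic energy and free energy the two barriers move by +9.7 kcal/mol (the methyl member) and +9.0 kcal/mol (the 2-furyl member); with its sign, as the 2-furyl member's barrier less the methyl member's, the gap reads +1.5 kcal/mol and then +0.8 kcal/mol: a move of 0.7 kcal/mol. Over 78 counted pairs, made of 80 reactions of this class, a gap moves by 0.6 kcal/mol in the median where a barrier moves by 10.5 kcal/mol (sizes alone), and by 1.1 kcal/mol or less in eight pairs of ten; among the 46 pairs with a called gap in electronic energy the order is the same in free energy for 34, the other way round for none and too close to call for 12; this pair is one of those counted. Should a further pair of this class come up, the gap in free energy is usually found within 1.1 kcal/mol of the gap in electronic energy; a single barrier is another matter: its median move, 10.5 kcal/mol, is at least twice the gap's, 0.6 kcal/mol; none of these numbers says how accurate the harmonic treatment is. Here the gap moves by 0.7 kcal/mol, which is within the allowance of 1.1 kcal/mol; the methyl member has the lower barrier in electronic energy; in free energy the two are too close to call.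

How often such an estimate holds was counted on some computed cases of the class; for further cases it may hold less often.

Outside that comparison, on the same geometries, the more reliable ωB97M-V/def2-TZVP gives electronic barriers of 12.7 kcal/mol for the methyl member and 13.8 kcal/mol for the 2-furyl member.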